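`C[C:1]1=[C:4](c2cccc(C(F)(F)F)c2)[CH2:9][O:3][S@:5](=O)[CH2:2]1`

Two bonds have to break, C2-S5 and C9-O3, in the reaction as drawn: `C[C:1]1=[C:4](c2cccc(C(F)(F)F)c2)[CH2:9][O:3][S@:5](=O)[CH2:2]1>>C[C:1]([C:4](c1cccc(C(F)(F)F)c1)=[CH2:9])=[CH2:2].O=[S:5]=[O:3]`. As drawn, from left to right, this step is a retro-hetero-Diels-Alder loss of sulfur dioxide from a sultine to a diene. Trust the drawing only after a recount. The reactant `C[C:1]1=[C:4](c2cccc(C(F)(F)F)c2)[CH2:9][O:3][S@:5](=O)[CH2:2]1` has a ring of six atoms, running C1, C4, C9, O3, S5, C2 and back to C1. C1 carries the methyl group, C4 carries the phenyl ring with its trifluoromethyl group, and C1 and C4 share the ring's double bond. C2 and C9 are methylene carbons, and each is tied to a heteroatom: C2 to S5, C9 to O3. S5 bears a second oxygen outside the ring. Cut C2-S5 and C9-O3 and the ring is gone, leaving two fragments. The valences balance only if C2-C1 rises to a double bond, C4-C9 rises to a double bond, C1-C4 drops to a single bond and O3-S5 rises to a double bond. The fragments are `[CH2:2]=[C:1](C)[C:4](=[CH2:9])c1cccc(C(F)(F)F)c1`, with C2 and C9 as its two methylene ends, and `O=[S:5]=[O:3]`, which holds S5 and O3. Each fragment keeps atoms of the old ring: C1, C2, C4 and C9 in the first, S5 and O3 in the second.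

Two terms need fixing before any number is believed. Unless something else is named, an energy here is an electronic energy at B3LYP-D3(BJ)/def2-SVP in the gas phase, and a barrier is counted from the minimum at the reactant end of the path. By bond order is meant the Wiberg bond order in the IAO basis, by charge the IAO charge.

Now test the drawing against the calculation. Take C2-S5 and C9-O3: how long are they, and what bond orders do they carry? 1% into the stretch of the path in which the bonds change, the electronic energy at B3LYP-D3(BJ)/def2-SVP in the gas phase stands at 2.4 kcal/mol above the minimum at the reactant end of the path; C2-S5 is 1.96 Å long (bond order 0.75), C9-O3 is 1.48 Å long (0.88).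

S5 and C9 are the atoms to watch from here on. Where does the transition state lie? The transition state comes at 40% of the stretch of the path in which the bonds change. Judged by how far the bond changes have come at the transition state, 54% on average (under 40% early, over 60% late), the transition state is central; the per cent of the stretch says where it lies on the way, which is another measure. The path runs in one stage.

How high is it? The calculation gives a barrier in electronic energy above the minimum at the reactant end of the path at B3LYP-D3(BJ)/def2-SVP in the gas phase that comes to 15.6 kcal/mol. Beside it stands a barrier in electronic energy above the minimum at the reactant end of the path at ωB97M-V/def2-TZVP//B3LYP-D3(BJ)/def2-SVP in the gas phase that comes to 20.1 kcal/mol.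

What is left of C2-S5 and C9-O3 past the top? 51% into the stretch of the path in which the bonds change, the electronic energy at B3LYP-D3(BJ)/def2-SVP in the gas phase stands at 14.6 kcal/mol above the minimum at the reactant end of the path; C2-S5 is 2.30 Å long (bond order 0.35), C9-O3 is 2.13 Å long (0.25). The point at 51% of that stretch is not the path's end: its energy stands 9.1 kcal/mol above the minimum at the product end of the path. The step has a reaction energy in electronic energy between the minima at the two ends of the path at B3LYP-D3(BJ)/def2-SVP in the gas phase that comes to 5.5 kcal/mol.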